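`CCN1CCN([c:9]2nn3c(O)cc(C)[n:6]c3[c:4]2[C:8]([NH:5][c:3]2c(Cl)c(Cl)cc[cH:1]2)=[O:7])CC1`

How high is the barrier for turning this amide about C8-N5? Start from the drawing: `CCN1CCN([c:9]2nn3c(O)cc(C)[n:6]c3[c:4]2[C:8]([NH:5][c:3]2c(Cl)c(Cl)cc[cH:1]2)=[O:7])CC1`. The motion is a turn about the bond from carbon to nitrogen of an N-aryl amide. On one end of the bond, C8 carries O7 and is bonded to C4, a carbon of a fused heteroaromatic core. On the other end, N5 carries H5 and, through C3, an aryl ring. The origin of both geometries and energies is a neural network potential, OrbMol v2. That aryl ring has chlorine on the carbon beside C3 and on the next carbon along, while C1 stands on the other flank of C3. The core also bears a hydroxy group, a methyl group and, at C9, bonded to C4, a piperazine ring with an ethyl group on its far nitrogen. N6 lies in the core, on the ring-fusion carbon bonded to C4, and that makes it the atom to watch beside H5.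

The drawing leaves plenty open. Which group stands beside O7 at each end of the turn? What happens to the contact between H5 and N6? Does N5 stay in one plane with its neighbours at the top? Does the carbonyl stay in line with the core, or does it tilt about C4-C8? Does the aryl ring join in? Does the end form sit above the start?

Shape first. Before the turn C3 stands on the side of O7, and after the turn H5 does. At the saddle point the torsion angle O7-C8-N5-H5 comes to 114°; it is about 170° before the turn and about 15° after the turn. The dihedral angle O7-C8-N5-C3 moves from about 0° before the turn to -112° in the transition structure and to about -170° after the turn. At the transition state C3 and H5 straddle the carbonyl plane and lean away from O7. At the saddle point C8-N5 comes to 1.45 Å; it is 1.38 Å before the turn and 1.38 Å after the turn. The sum of the three bond angles at N5 reads about 345° at the transition state, against 359° before the turn and 360° after the turn. C8-C4 passes from 1.47 Å before the turn to 1.45 Å in the transition structure and to 1.47 Å after the turn. At the transition state the contact H5···N6 comes to 2.6 Å; it is 2.0 Å before the turn and 3.9 Å after the turn. The tilt about C4-C8, counted from flat, is about 0° before the turn, about 5° at the saddle and about 30° after the turn. N5-C3 turns as well on the way. The departure from flat about N5-C3 passes from about 25° before the turn to about 25° at the saddle and to about 45° after the turn.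

Now the energies, the thing I came for. Gas-phase electronic energy is meant, counted from the starting form, if nothing else is said. The turn crosses a saddle point 14.0 kcal/mol above the start in electronic energy, with 14.1 kcal/mol as the free energy of activation at 298 K and one atmosphere (Grimme's treatment of low modes) beside it. The path started from a single initial conformer. The step ends 5.0 kcal/mol above its start in electronic energy. In free energy at 298 K, the end minus the start is 4.9 kcal/mol. Just one of the two paths over the top was calculated. The end form faces a barrier of 9.0 kcal/mol in electronic energy for the way back. OrbMol v2 approximates ωB97M-V/def2-TZVPD.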